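At the reactant end of the path, before any bond has started to change, the molecule is a cyclobutenone, and the step as drawn runs `C[C:7]1=[CH:4][C:5](=O)[C@H:6]1C1CC1>>C/[C:7]([CH:4]=[C:5]=O)=[CH:6]\C1CC1`. The step drawn here, read from left to right, is an electrocyclic ring opening of a cyclobutenone to a vinylketene. The reactant is built on a four-membered carbocycle. Going round that ring, the atoms are C7, C4, C5 and C6, and C6 is bonded back to C7. C7 and C4 share the double bond of the ring. C5 is the carbonyl carbon, and its oxygen stands outside the ring. C6 is the saturated ring carbon and the stereocentre of the molecule, as the drawing marks it.

The substituents are quickly read off. C7 bears a methyl group. C4 bears one hydrogen and nothing else. C5 bears the carbonyl oxygen. C6 bears one hydrogen and a cyclopropyl group. The cyclopropyl group is a three-membered ring, and it is drawn unchanged on both sides of the arrow, as is the methyl group. C6 therefore joins the cyclopropyl group to the ring, and it is bonded directly to the carbonyl carbon C5 and to the methyl-bearing alkene carbon C7.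

The change itself can be followed bond by bond. C5-C6 breaks, and this is the one bond lost in the step. No new bond forms between atoms that were unconnected, so reactant and product are isomers. The other three changes lie along the carbon skeleton. C5-C4 rises to a double bond. C7-C6 rises to a double bond. C4-C7 drops to a single bond.

At the product end the structure is `C/[C:7]([CH:4]=[C:5]=O)=[CH:6]\C1CC1`, an open chain in which C5, C4, C7 and C6 stand in a row. C5 now has double bonds to both the oxygen and C4, which makes up the ketene unit. C4 still carries its hydrogen and links that unit through a single bond to C7. C7 keeps the methyl group and is now doubly bonded to C6. C6 carries its hydrogen and the cyclopropyl group, and as an alkene carbon it is no longer a stereocentre. A bond's progress is the share made of its change in Wiberg bond order from end to end of the path; the energies, electronic, in the gas phase, at B3LYP-D3(BJ)/def2-SVP, count from the minimum at the reactant end of the path. 24.4 kcal/mol is the barrier, -0.3 kcal/mol the reaction energy. The saddle point has C5-C6 at 2.11 Å (bond order 0.42). At the saddle point the breaking bond has come 56% of its way; its class, 632 steps computed alike, has a median of 59%, with eight of ten from 56% to 63%: this step lies at the lower edge of that span, within a point of its end. These steps split at their median reaction energy, -1.5 kcal/mol: the half with the lower reaction energies has its saddle points at a median of 58%, the other half at 60%: in this class the bonds have come less far at the saddle points of the steps with the lower reaction energies; this step is of the half with the higher reaction energies. Three classes, computed alike and ordered by their median reaction energies, each with that median and, behind it, the median of how far the bonds have come at its saddle points: 405 steps of the kind a 1,3-dipolar cycloaddition of a sulfine (a thiocarbonyl oxide) to an alkyne: -57.5 kcal/mol, 30%; 43 steps of the kind a retro-Diels-Alder loss of an alkene from a bicyclooctadiene to an arene: -10.3 kcal/mol, 50%; this step's own class, 632 steps: -1.5 kcal/mol, 59%. Eight of ten or more of the steps of this step's class keep within 4 points of its median; allow for as much on a next step of the class; less far the lower that next step's reaction energy. At the more reliable ωB97M-V/def2-TZVP the median reaction energy for the 1,3-dipolar cycloaddition of a sulfine to an alkyne would be about -50 kcal/mol in place of -57.5 kcal/mol.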